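I start with what the drawing puts next to the reacting atoms. I write the step down: `O=C[C:3]([CH:6]=[CH2:8])=[CH2:5].FC[CH:2]=[O:1]>>O=C[C:3]1=[CH:6][CH2:8][C@H:2](CF)[O:1][CH2:5]1`. C3 carries a formyl group and is bonded to both C5 and C6. C5 and C8 are the two methylene ends. On the other partner, C2 carries a fluoromethyl group and is double-bonded to O1. I pair the ends: C8-C2 forms and C5-O1 forms, so a ring of six atoms closes. C3-C5 drops to a single bond, C8-C6 drops to a single bond, C6-C3 rises to a double bond and C2-O1 drops to a single bond. The transition state is exo, and its reacting atoms form a ring of six. As drawn, from left to right, this step is a hetero-Diels-Alder reaction of a diene with a heterodienophile.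

How high should the climb be? The forecaster reasoned that both partners carried electron-withdrawing groups. The forecaster argued that the formyl group would deplete the diene and that the fluoromethyl group would lower the aldehyde's orbitals. The forecaster judged the carbon-oxygen pi bond strong and the oxygen end poorly polarizable. An electron-poor diene would give no help, and the climb should suffer for it. The forecaster reasoned that swapping two pi bonds for two sigma bonds would release energy. It expected less release than from an all-carbon pair because the carbonyl pi bond would be strong. Kept conjugation of the formyl group with the ring double bond should pay part of that back.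

Now I need numbers. For what comes next, energies are given in electronic energy at ωB97M-V/def2-TZVP//B3LYP-D3(BJ)/def2-SVP in the gas phase and a barrier is counted from the separated molecules, unless something else is named. Counted that way, the calculation gives a barrier that comes to 20.9 kcal/mol in electronic energy above the separated molecules at ωB97M-V/def2-TZVP//B3LYP-D3(BJ)/def2-SVP in the gas phase. The blind forecast of 31.0 kcal/mol for the barrier in electronic energy above the separated molecules at ωB97M-V/def2-TZVP//B3LYP-D3(BJ)/def2-SVP in the gas phase came out 10.1 kcal/mol too high.

Where does the count begin? The two partners also form a complex, and that is a starting point of its own. From there I find a barrier that comes to 24.3 kcal/mol in electronic energy above the complex of the two partners at ωB97M-V/def2-TZVP//B3LYP-D3(BJ)/def2-SVP in the gas phase. Counted from the complex of the two partners the barrier in electronic energy at B3LYP-D3(BJ)/def2-SVP in the gas phase is 4.5 kcal/mol higher than counted from the separated molecules. One caution: in a basis of this size each partner borrows the other's basis functions once the two are close, which lowers the complex and the transition state by a few kcal/mol against the separated molecules (basis-set superposition).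

Now I hold the structures fixed and change only the level. Level after level on the same structures (the saddle point and the minima on both sides, from B3LYP-D3(BJ)/def2-SVP), the barrier in electronic energy above the separated molecules in the gas phase reads 14.9 kcal/mol at B3LYP-D3(BJ)/def2-SVP, 13.9 kcal/mol at B3LYP-D3(BJ)/6-31G(d), 20.1 kcal/mol at M06-2X/def2-TZVP, 18.8 kcal/mol at ωB97X-D/def2-SVP and 20.9 kcal/mol at ωB97M-V/def2-TZVP. I take the shifts one at a time, each against the level that made the geometry. Set against B3LYP-D3(BJ)/def2-SVP, B3LYP-D3(BJ)/6-31G(d)//B3LYP-D3(BJ)/def2-SVP moves the barrier, counted from the separated molecules, by 1.0 kcal/mol: the two values count as about the same; both barriers are in electronic energy in the gas phase. Next, set against B3LYP-D3(BJ)/def2-SVP, ωB97X-D/def2-SVP//B3LYP-D3(BJ)/def2-SVP raises the barrier, counted from the separated molecules, by 3.9 kcal/mol; both barriers are in electronic energy in the gas phase. Then, set against B3LYP-D3(BJ)/def2-SVP, M06-2X/def2-TZVP//B3LYP-D3(BJ)/def2-SVP raises the barrier, counted from the separated molecules, by 5.2 kcal/mol; both barriers are in electronic energy in the gas phase.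

I turn to where the step leads. The path ends with a -26.9 kcal/mol reaction energy in electronic energy between the minima at the two ends of the path at ωB97M-V/def2-TZVP//B3LYP-D3(BJ)/def2-SVP in the gas phase. The geometry's own level has a -26.2 kcal/mol reaction energy in electronic energy between the minima at the two ends of the path at B3LYP-D3(BJ)/def2-SVP in the gas phase. I also get a -33.8 kcal/mol reaction energy in electronic energy between the separate, relaxed molecules of the two sides at ωB97M-V/def2-TZVP//B3LYP-D3(BJ)/def2-SVP in the gas phase. The blind forecast of -23.0 kcal/mol for the reaction energy in electronic energy between the separate, relaxed molecules of the two sides at ωB97M-V/def2-TZVP//B3LYP-D3(BJ)/def2-SVP in the gas phase came out 10.8 kcal/mol too high.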